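`O=[S:4]1(=O)[CH2:7][CH:3]=[CH:5][CH:6]=[C:1](Oc2ccccc2)[CH2:2]1`

C7-S4 and C2-S4 are the bonds to break in `O=[S:4]1(=O)[CH2:7][CH:3]=[CH:5][CH:6]=[C:1](Oc2ccccc2)[CH2:2]1>>O=[S:4]=O.c1ccc(O[C:1](/[CH:6]=[CH:5]\[CH:3]=[CH2:7])=[CH2:2])cc1`, and no two atoms that start apart become bonded.

As drawn, from left to right, this step is a cheletropic loss of sulfur dioxide from a 2,7-dihydrothiepine 1,1-dioxide to a hexa-1,3,5-triene whose middle double bond is cis along the chain.

What is the starting molecule? The reactant `O=[S:4]1(=O)[CH2:7][CH:3]=[CH:5][CH:6]=[C:1](Oc2ccccc2)[CH2:2]1` is a ring of seven atoms: S4, C7, C3, C5, C6, C1 and C2, in that order, with C2 bonded back to S4. S4 carries two oxygens, each by a double bond. The ring holds two carbon-carbon double bonds, C3-C5 and C6-C1, joined through the single bond C5-C6.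

What sits at the reacting atoms? C7 and C2 are methylene carbons, each with two hydrogens and each bonded to S4. The carbon neighbour of C7 is C3, which bears one hydrogen. The carbon neighbour of C2 is C1, which bears a phenoxy group through its oxygen and no hydrogen.

Which carbon-carbon bonds change? C7-C3 rises to a double bond and C3-C5 drops to a single bond. C5-C6 rises to a double bond and C6-C1 drops to a single bond. C1-C2 rises to a double bond.

What comes out? Two molecules form. One is sulfur dioxide, `O=[S:4]=O`, in which S4 bears no carbon. The other is the open chain `[CH2:7]=[CH:3]/[CH:5]=[CH:6]\[C:1](=[CH2:2])Oc1ccccc1`, with three carbon-carbon double bonds along six carbons and with C7 and C2 as its methylene termini.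

B3LYP-D3(BJ)/def2-SVP, gas phase, for energies, geometries and harmonic frequencies alike; in this class one molecule passes through the saddle point, and both barriers count from the reactant at its lowest located minimum.

At absolute zero the vibrations still hold energy, the zero-point energy; its change up to the saddle point corrects the electronic barrier.

This step's barrier goes from 16.5 kcal/mol in electronic energy to 14.3 kcal/mol with zero-point energy: by -2.2 kcal/mol.

Among 109 steps of this class the correction runs from -3.0 kcal/mol to -2.5 kcal/mol in four cases of five, with -2.7 kcal/mol as its median; the step told here lies over that range.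

On a further step of the class take 2.7 kcal/mol off the electronic barrier and keep a margin of 0.3 kcal/mol: that held in at least four of five counted steps.

For this step the median correction gives 13.8 kcal/mol, the computed barrier 14.3 kcal/mol: a gap of 0.5 kcal/mol, outside the margin. With the geometries unchanged, a better level, ωB97M-V/def2-TZVP, gives this step an electronic barrier of 33.8 kcal/mol.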